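`c1ccc([C+]([CH:8]=[CH2:9])[CH:3]=[CH2:1])cc1`

Both reactions start from a cation whose formally positive carbon carries two vinyl groups: one runs through C3 to the methylene end C1, the other through C8 to the methylene end C9. In both, these two ends join. The C9-C1 bond forms, C9-C8 drops to a single bond, C3-C1 drops to a single bond, and the bond from C3 to the central carbon rises to a double bond. Each product holds a five-membered ring. In the products as drawn, the positive charge stands on C8.

The one change is the ring attached to the central carbon of the cation: phenyl in `[CH2:9]=[CH:8][C+]([CH:3]=[CH2:1])c1ccccc1` and 3-furyl in `[CH2:9]=[CH:8][C+]([CH:3]=[CH2:1])c1ccoc1`. That central carbon is bonded to C3 and C8, and its bond to C3 is one of the bonds that change. The attachment atom of the varied ring lies two bonds from C3 and C8, and three bonds from C1 and C9.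

What does the exchange of one ring for the other do to the barrier? Where on the path does each transition state stand? Does the oxygen of the 3-furyl ring alter the charge on the two atoms of the new bond? And where does each step end?

For the energies, what follows is electronic energy at ωB97M-V/def2-TZVP on geometries from B3LYP-D3(BJ)/def2-SVP in the gas phase wherever nothing else is named, with each barrier counted from the reactant at its lowest located minimum. Between the two members, going from the 3-furyl member to the phenyl member lowers the barrier in electronic energy above the reactant at its lowest located minimum at ωB97M-V/def2-TZVP//B3LYP-D3(BJ)/def2-SVP in the gas phase by 2.9 kcal/mol, from 14.3 kcal/mol to 11.4 kcal/mol.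

The next questions concern the saddle point of each member. The bond orders are of Wiberg's kind, in the IAO basis and the charges are IAO charges, at B3LYP-D3(BJ)/def2-SVP. Along the path, the transition state is central in both members. C9 and C1 are the atoms that meet in the new bond, and their charges can be set side by side: the two members are about the same in the charge on C9 and the charge on C1, all at the transition state.

Each step ends at its ring-closed cation, `C1=C(c2ccccc2)[CH+]CC1` for phenyl and `C1=C(c2ccoc2)[CH+]CC1` for 3-furyl, and for these two outcomes the reaction energy in electronic energy between the separate, relaxed molecules of the two sides at ωB97M-V/def2-TZVP//B3LYP-D3(BJ)/def2-SVP in the gas phase for the 3-furyl member, -10.6 kcal/mol, is higher than that for the phenyl member, -13.9 kcal/mol. The pair of barriers can also be read at the level of the geometries: the barrier in electronic energy above the reactant at its lowest located minimum at B3LYP-D3(BJ)/def2-SVP in the gas phase for the 3-furyl member, 16.1 kcal/mol, is higher than that for the phenyl member, 13.9 kcal/mol.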